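`CC(C)c1ccccc1[C:10]1=[CH:5][C:2](=[O:4])[C:9](=[O:7])[O:3]1`

A: The ring has five atoms: O3, C9, C2, C5 and C10. C9 carries O7 as a carbonyl oxygen and stands between the ring oxygen O3 and C2. C2 carries a second carbonyl oxygen, O4. C10 carries a phenyl ring with an isopropyl group ortho to the link.

B: Then write out the step.

A: As drawn, it is `CC(C)c1ccccc1[C:10]1=[CH:5][C:2](=[O:4])[C:9](=[O:7])[O:3]1>>CC(C)c1ccccc1[C:10]([CH:5]=[C:2]=[O:4])=[O:3].[C-:9]#[O+:7]`.

B: So O3-C9 breaks and C9-C2 breaks, and C9 leaves the ring with O7 as carbon monoxide. O3-C10 rises to a double bond, C2-C5 rises to a double bond, C9-O7 rises to a triple bond, and C5-C10 drops to a single bond. What remains is an open chain, with C5 between the ketone carbon C10 and the ketene carbon C2.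

A: The step drawn here, read from left to right, is a loss of carbon monoxide from a furan-2,3-dione to an alpha-oxoketene.

B: Where do the structures come from?

A: The saddle point and the minima on both sides were optimised at B3LYP-D3(BJ)/def2-SVP, and every other level is a single point on those geometries.

B: How high is the barrier for losing C9 from the ring, and how much does that number depend on the level?

A: Unless something else is named, an energy here is an electronic energy at B3LYP-D3(BJ)/def2-SVP in the gas phase, and a barrier is counted from the reactant at its lowest located minimum. For this ring opening, the calculation gives a barrier of 28.0 kcal/mol in electronic energy above the reactant at its lowest located minimum at B3LYP-D3(BJ)/def2-SVP in the gas phase.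

B: And at ωB97M-V/def2-TZVP?

A: That single point yields a barrier of 27.6 kcal/mol in electronic energy above the reactant at its lowest located minimum at ωB97M-V/def2-TZVP//B3LYP-D3(BJ)/def2-SVP in the gas phase.

B: And at ωB97X-D/def2-TZVP?

A: There the step has a barrier of 29.8 kcal/mol in electronic energy above the reactant at its lowest located minimum at ωB97X-D/def2-TZVP//B3LYP-D3(BJ)/def2-SVP in the gas phase.

B: What about the two products, taken apart from each other?

A: For the ketene and carbon monoxide, the optimised structures give a reaction energy of 21.4 kcal/mol in electronic energy between the separate, relaxed molecules of the two sides at B3LYP-D3(BJ)/def2-SVP in the gas phase. The first single point yields a reaction energy of 13.6 kcal/mol in electronic energy between the separate, relaxed molecules of the two sides at ωB97M-V/def2-TZVP//B3LYP-D3(BJ)/def2-SVP in the gas phase, and the second yields a reaction energy of 16.0 kcal/mol in electronic energy between the separate, relaxed molecules of the two sides at ωB97X-D/def2-TZVP//B3LYP-D3(BJ)/def2-SVP in the gas phase.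

B: Back to the saddle point. How far does each single point stand from the barrier at the level of the geometries?

A: Taking them in the same order, in electronic energy in the gas phase, the change from B3LYP-D3(BJ)/def2-SVP to ωB97M-V/def2-TZVP//B3LYP-D3(BJ)/def2-SVP moves the barrier, counted from the reactant at its lowest located minimum, by 0.4 kcal/mol, which counts as about the same.

B: And the other one?

A: In electronic energy in the gas phase, the change from B3LYP-D3(BJ)/def2-SVP to ωB97X-D/def2-TZVP//B3LYP-D3(BJ)/def2-SVP raises the barrier, counted from the reactant at its lowest located minimum, by 1.8 kcal/mol.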